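`COC(=O)[N:9]=[N+:6]=[N-:3].c1cc(C[C:2]#[CH:5])co1>>COC(=O)[n:9]1[n:6][n:3][c:2](Cc2ccoc2)[cH:5]1`

`COC(=O)[N:9]=[N+:6]=[N-:3].FC(F)(F)OC[C:2]#[CH:5]>>COC(=O)[n:9]1[n:6][n:3][c:2](COC(F)(F)F)[cH:5]1`

One class holds both reactions shown: taken from left to right as drawn, either one is a 1,3-dipolar cycloaddition of an azide to an alkyne.

The two reactions differ at one place, the group on the methylene carbon of the alkyne: in the 3-furyl member that group is a furan ring, joined through a ring carbon one atom removed from the ring oxygen, and in the trifluoromethoxy member it is an oxygen bearing a trifluoromethyl group. The left-hand side of each reaction holds two molecules. One is the same in both members, an azide whose chain of three nitrogens runs N9, N6, N3, with N9 carrying a methoxycarbonyl group, N6 a formal positive charge and N3 a formal negative charge. The other is a terminal alkyne, with C5 carrying the hydrogen and C2 carrying the methylene carbon. The right-hand side of each reaction holds one molecule, built on a five-membered ring of N9, N6, N3, C2 and C5. That ring has two bonds that the left-hand side lacks: N9-C5 forms and N3-C2 forms. No bond is broken as drawn; C5-C2, triple on the left, is a ring bond on the right, N6-N3 is a ring bond there as well, and the formal charges on N6 and N3 are gone. The changed group sits on neither C2 nor C5 on either side: the methylene carbon is bonded to C2 and the group to that methylene carbon, so one atom lies between the group and C2.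

Lower means more negative or less positive, and a lower member is named only where the two differ by more than 1.0 kcal/mol; neither kind of energy has structures of its own: structures and harmonic frequencies are those of B3LYP-D3(BJ)/def2-SVP; what is compared throughout is the reaction energy at B3LYP-D3(BJ)/def2-SVP in the gas phase; either member's reaction energy is a difference between the separate, relaxed molecules of the two sides: right-hand side less left-hand side; free energy is meant at 298.15 K, with each molecule as an ideal gas at 1 atm; a product that is one molecule has less free motion than the two reactants had, and only the free energy counts that loss of entropy. In electronic energy the 3-furyl member shows a reaction energy of -69.7 kcal/mol, the trifluoromethoxy member one of -70.2 kcal/mol; neither is named as the lower, since 0.5 kcal/mol is too close to call. The 3-furyl member has a reaction energy of -51.6 kcal/mol in free energy, the trifluoromethoxy member one of -52.8 kcal/mol, so that the trifluoromethoxy member lies 1.2 kcal/mol lower. The trifluoromethoxy member's reaction energy less the 3-furyl member's equals the energy of an exchange on paper, in which the trifluoromethoxy member's reaction runs forwards and the 3-furyl member's backwards. On going from electronic energy to free energy the reaction energy of the 3-furyl member shifts by +18.1 kcal/mol, the one of the trifluoromethoxy member by +17.4 kcal/mol; the difference reads -0.5 kcal/mol in electronic energy and -1.2 kcal/mol in free energy and so changes by 0.7 kcal/mol. In this class, where 420 pairs of 327 reactions are counted, by size, reaction energies shift by 18.2 kcal/mol in the median and differences change by 0.4 kcal/mol; eight in ten differences change by no more than 0.8 kcal/mol; a lower member is named in electronic energy in 264 pairs; in free energy that member stays lower in 225, gives way in none, and the call is too close in 39; this pair is one of the pairs counted for the class. For a pair of the class that was not counted, estimate the difference in free energy by the one in electronic energy; eight times out of ten the two lie within 0.8 kcal/mol; of the 264 ranked pairs the ranking survives in 225; single reaction energies are shifted at least twice as much, 18.2 kcal/mol against 0.4 kcal/mol in the median; what is measured is the change of the kind of energy, not the error of the harmonic treatment. This pair: a change of 0.7 kcal/mol in the difference, within the 0.8 kcal/mol that covers eight pairs in ten; in electronic energy no lower member can be named, while in free energy the trifluoromethoxy member lies lower.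

How often such an estimate holds was counted on some computed cases of the class; for further cases it may hold less often.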